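Student: How do I work out what happens when these two imines meet, and how high the barrier is?

Let us put it as a problem. The reaction is `[H]/N=[CH:1]/[C:8](=C)C.[H]/[N:4]=[C:6](\C)O>>[H]/N=[CH:1]/[NH:4][C:6](C)(O)[C:8](=C)C`. What are the barrier and the reaction energy, in the following convention?

Bond orders (Wiberg, IAO basis) and IAO charges are ours, at B3LYP-D3(BJ)/def2-SVP on the geometries of the RGD1 data set. The saddle point and the energies are that set's own: electronic energies at B3LYP-D3/TZVP in the gas phase, each side as the set optimised it, each molecule on its own. The set assigned the saddle point to this reaction with a trained classifier, and it reports no path followed from it at a DFT level.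

Read the structures. In one reactant the imine carbon C1 is bonded to C8, the carbon that carries a methyl group and a methylene group. In the other reactant N4 is doubly bonded to C6, which carries a methyl group and a hydroxyl group. In the product N4 is bonded to C1 and C6 is bonded to C8. So C6-C8 forms, N4-C1 forms, C8-C1 breaks, and C6-N4 drops to a single bond. In effect N4 and C6 are inserted between C1 and C8.

What kind of transition state does that ask for? The reacting atoms C1, N4, C6 and C8 form a ring of four atoms.

How far has each bond come at the saddle point? The optimised structure has 2.41 Å for C6-C8 and 1.49 Å for N4-C1 and 1.98 Å for C8-C1 at the transition state. On the shares of change: N4-C1 has made 72% of its change in bond order, C8-C1 has made 53% of its change in bond order, and C6-C8 has made 19% of its change in bond order. Where does that place the saddle point? The saddle point is central.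

How high is the climb? The calculation finds a barrier above the separate reactants that comes to 76.5 kcal/mol. What does the product side give back? The computed result is a reaction energy of -10.0 kcal/mol. For the way back there is a reverse barrier above the product that comes to 86.5 kcal/mol.

In short: a barrier of 76.5 kcal/mol above the separate reactants at B3LYP-D3/TZVP; a reaction energy of -10.0 kcal/mol at B3LYP-D3/TZVP.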